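A forecaster given this step could see the structures and the bonds that change, and could see no number of any calculation. The step as drawn is `C[C:9]1=[C:7](C(F)(F)F)[C@H:3]2[CH:11]=[CH:10][C@@H:4]1[C:6](=O)[O:8]2>>O=[C:6]=[O:8].C[c:9]1[cH:4][cH:10][cH:11][cH:3][c:7]1C(F)(F)F`. As drawn, from left to right, this step is a retro-Diels-Alder loss of carbon dioxide from the bicyclic adduct of a 2-pyrone and an alkyne. The reactant holds a six-membered carbocycle made of C3, C7, C9, C4, C10 and C11, in which C9-C7 and C10-C11 are the drawn double bonds. C3 and C4 are the bridgeheads, and each carries one hydrogen. A two-atom bridge of O8 and C6 spans them: O8 is bonded to C3, C6 is bonded to C4, and C6 also carries a carbonyl oxygen. C9 bears the methyl group and C7 bears the trifluoromethyl group. C3-O8 and C4-C6 break, C6 leaves with both of its oxygens as carbon dioxide, and the six ring atoms remain as a benzene ring with the two groups on neighbouring carbons.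

The forecaster reasoned that a bridged bicycle giving way to free carbon dioxide and a benzene ring would be strongly favourable, and that the transition state should therefore be early. It reasoned that the polar bond C3-O8 would leave its electrons with O8 on lengthening and would put partial positive character on C3. The trifluoromethyl group on C7 should disfavour that polarization. The forecaster supposed that the methyl group on C9 should stabilize positive character on C4 from the carbon-carbon cleavage, a premise that is probably mistaken, since loss of carbon dioxide normally leaves that bond's electrons with C4 and the methyl group is better placed to stabilize positive character on C3. The forecaster concluded that C4-C6 should be the longer of the two breaking bonds at the transition state. It guessed a length for each. For the barrier, the forecaster reasoned that the forming benzene ring should ease the step and that breaking a carbon-oxygen and a carbon-carbon bond should cost real energy before that gain was felt. It expected the trifluoromethyl group to nudge the barrier upward and the methyl group to nudge it downward. The forecaster concluded that these terms would balance at one guessed figure.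

The calculation settles the outline of the path: the path has a single stage. The optimised structures have C4-C6 measuring 1.55 Å at the reactant end of the path and C4-C6 measuring 1.75 Å at the transition state. The forecast of 2.27 Å for C4-C6 was 0.52 Å too long. The other breaking bond comes next. Along the same path the geometry shows C3-O8 measuring 1.46 Å at the reactant end of the path and C3-O8 measuring 1.92 Å at the transition state. The forecast of 2.05 Å for C3-O8 was 0.13 Å too long, which counts as a hit. The guess that C4-C6 would be the longer of the two breaking bonds at the transition state does not hold.

Next comes the electronic picture of the saddle region. Bond orders are Wiberg bond orders in the IAO basis and charges are IAO charges, at B3LYP-D3(BJ)/def2-SVP. The bond order of C3-O8 at the transition state, 0.45, is smaller than that of C4-C6, 0.64. The two drawn double bonds of the ring appear with a bond order of 1.72 for C10-C11 at the transition state and a bond order of 1.60 for C9-C7. Around C4 the ring has a bond order of 1.10 for C4-C10 and a bond order of 1.09 for C4-C9. Around C3 it has a bond order of 1.16 for C11-C3 and a bond order of 1.16 for C3-C7. Within the departing unit the computed structure has a bond order of 1.41 for O8-C6.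

How far have the two breaking bonds come? C4-C6 stands at 29% of its change in bond order, and C3-O8 stands at 50% of its change in bond order. On average the two breaking bonds stand at 39% of their change in bond order. At the transition state, C3-O8 is further along than C4-C6, and the structure has a synchronicity of 0.73 at the transition state. The blind forecast that the transition state would be early holds: the transition state is early.

The energies remain. What follows is electronic energy at ωB97M-V/def2-TZVP on geometries from B3LYP-D3(BJ)/def2-SVP in the gas phase wherever nothing else is named, with each barrier counted from the minimum at the reactant end of the path. The step as a whole comes out with a reaction energy of -46.6 kcal/mol in electronic energy between the minima at the two ends of the path at ωB97M-V/def2-TZVP//B3LYP-D3(BJ)/def2-SVP in the gas phase. Two continuum media enter next. Going from the gas phase to the SMD (solvation model based on density) continuum model of acetonitrile at B3LYP-D3(BJ)/def2-SVP, in electronic energy, moves the barrier, counted from the reactant at its lowest located minimum, by 0.7 kcal/mol, which counts as about the same. Going from the gas phase to the SMD (solvation model based on density) continuum model of toluene at B3LYP-D3(BJ)/def2-SVP, in electronic energy, moves the barrier, counted from the reactant at its lowest located minimum, by 0.4 kcal/mol, which counts as about the same. For the climb itself, the barrier in electronic energy above the minimum at the reactant end of the path in the gas phase, always with the saddle point and the minima on both sides as optimised at B3LYP-D3(BJ)/def2-SVP, comes to 15.0 kcal/mol at B3LYP-D3(BJ)/def2-SVP, 18.6 kcal/mol at PBE0-D3(BJ)/def2-SVP, 17.3 kcal/mol at PBE0-D3(BJ)/def2-TZVP, 20.1 kcal/mol at ωB97X-D/def2-SVP and 19.4 kcal/mol at ωB97M-V/def2-TZVP. The blind forecast of 28.0 kcal/mol for the barrier in electronic energy above the minimum at the reactant end of the path at ωB97M-V/def2-TZVP//B3LYP-D3(BJ)/def2-SVP in the gas phase was 8.6 kcal/mol too high.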